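`C/[C:9](CC#N)=[S+:2]\[O-:5].CC(=O)[C:8]#[CH:7]`

Five atoms, C9, S2, O5, C8 and C7, make up the ring in which the bonds change at the transition state. The step as drawn is `C/[C:9](CC#N)=[S+:2]\[O-:5].CC(=O)[C:8]#[CH:7]>>CC(=O)[C:8]1=[CH:7][C@:9](C)(CC#N)[S:2][O:5]1`. The step drawn here, read from left to right, is a 1,3-dipolar cycloaddition of a sulfine (a thiocarbonyl oxide) to an alkyne. In the first partner, C9 bears a methyl group and a cyanomethyl group and is doubly bonded to S2, which carries O5. In the second partner, the alkyne has an acetyl group on C8 and a hydrogen on C7. Two bonds form, C9-C7 and O5-C8. C9-S2 drops to a single bond, and C7-C8, a triple bond in the alkyne, stands as a double bond in the product. The product is a five-membered ring with sulfur and oxygen as neighbours.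

How high is the saddle point of this step? Which quantity does "the barrier" denote, and what happens to the number when the kind of energy or the zero of the count changes?

In what follows, energies are given in electronic energy at ωB97M-V/def2-TZVP//B3LYP-D3(BJ)/def2-SVP in the gas phase, unless something else is named, and a barrier is counted from the separated molecules. The step has a barrier of 20.3 kcal/mol in electronic energy above the separated molecules at ωB97M-V/def2-TZVP//B3LYP-D3(BJ)/def2-SVP in the gas phase. Zero-point energy comes next, and the same saddle point carries a barrier of 21.3 kcal/mol in electronic energy with zero-point energy above the separated molecules at ωB97M-V/def2-TZVP//B3LYP-D3(BJ)/def2-SVP in the gas phase. Enthalpy gives a barrier of 20.7 kcal/mol in enthalpy above the separated molecules at ωB97M-V/def2-TZVP//B3LYP-D3(BJ)/def2-SVP in the gas phase. The harmonic treatment of free energy brings a barrier of 34.6 kcal/mol in free energy (harmonic, 1 atm) above the separated molecules at ωB97M-V/def2-TZVP//B3LYP-D3(BJ)/def2-SVP in the gas phase.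

The treatment of low modes after Grimme places the entropy of each vibration between that of a harmonic oscillator and that of a free rotor, closer to the rotor the softer the vibration, while zero-point energy and enthalpy stay harmonic. This treatment gives a barrier of 35.1 kcal/mol in free energy (low modes after Grimme, 1 atm) above the separated molecules at ωB97M-V/def2-TZVP//B3LYP-D3(BJ)/def2-SVP in the gas phase. A change of standard state then gives a barrier of 32.7 kcal/mol in free energy (harmonic, 1 M) above the separated molecules at ωB97M-V/def2-TZVP//B3LYP-D3(BJ)/def2-SVP in the gas phase. With the low modes after Grimme, the same change gives a barrier of 33.2 kcal/mol in free energy (low modes after Grimme, 1 M) above the separated molecules at ωB97M-V/def2-TZVP//B3LYP-D3(BJ)/def2-SVP in the gas phase.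

Where does the count begin? The two partners also form a complex, and this minimum offers a zero of its own. From there the step has a barrier of 26.3 kcal/mol in electronic energy above the complex of the two partners at ωB97M-V/def2-TZVP//B3LYP-D3(BJ)/def2-SVP in the gas phase. The same zero, in free energy, gives a barrier of 28.2 kcal/mol in free energy (low modes after Grimme, 1 M) above the complex of the two partners at ωB97M-V/def2-TZVP//B3LYP-D3(BJ)/def2-SVP in the gas phase. Counted from the complex of the two partners the barrier in electronic energy at B3LYP-D3(BJ)/def2-SVP in the gas phase is 8.5 kcal/mol higher than counted from the separated molecules. Keep basis-set superposition in mind: with a double-zeta basis, partners that sit close use each other's basis functions, so the complex and the saddle point both come out a few kcal/mol too low relative to the separated molecules.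

Where does the step lead? The step has a reaction energy of -48.0 kcal/mol in electronic energy between the minima at the two ends of the path at ωB97M-V/def2-TZVP//B3LYP-D3(BJ)/def2-SVP in the gas phase. The path shows a reaction energy of -57.1 kcal/mol in electronic energy between the minima at the two ends of the path at B3LYP-D3(BJ)/def2-SVP in the gas phase.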